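I start from the drawing: `O=[N+]([O-])c1ccc([C:6]([CH2:3][CH2:2][CH:7]=[CH2:5])=[CH2:8])cc1>>O=[N+]([O-])c1ccc([C:6](=[CH2:3])[CH2:8][CH2:5][CH:7]=[CH2:2])cc1`. C6 carries the para-nitrophenyl ring and a methylene end, C8. C6 also holds the chain, in which C3 and C2 are plain methylene carbons. C2 is joined to C7, and C7 carries the other methylene end, C5. The nitro group stands para to the link between ring and C6.

The step drawn here, read from left to right, is a Cope rearrangement. The molecules on the two sides of this step are the same, though atoms have changed places: the step is degenerate.

I commit to the bonds. C5-C8 forms and C2-C3 breaks. C5-C7 drops to a single bond, and C6-C8 drops to a single bond. C7-C2 rises to a double bond, and C3-C6 rises to a double bond. That gives a ring of six reacting atoms: C2, C3, C6, C8, C5, C7. At the transition state the calculation has them in a boat, roughly as in the boat form of cyclohexane.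

What should the climb cost? The forecaster pictured the two allylic parts eclipsed, with poorer overlap than in a chair. It reasoned that the boat would pay for this in its barrier. It reasoned that C6 would carry partial radical character, and that the aryl ring would delocalise it. The forecaster expected this to bring the barrier beneath that of the unsubstituted diene. It thought the nitro group would strengthen the effect. Even so, the boat should stay above the chair. The forecaster reasoned that both sides were the same molecule. It expected almost no reaction energy, with a slight positive offset if the product were left in a conformer away from its lowest one.

Now I fix the terms: the level is ωB97M-V/def2-TZVP//B3LYP-D3(BJ)/def2-SVP in the gas phase, the energies are given in electronic energy and a barrier is counted from the reactant at its lowest located minimum, unless something else is named.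

The climb comes out as a barrier of 44.3 kcal/mol at ωB97M-V/def2-TZVP//B3LYP-D3(BJ)/def2-SVP in the gas phase, in electronic energy, above the reactant at its lowest located minimum. The blind forecast of 38.0 kcal/mol for the barrier in electronic energy above the reactant at its lowest located minimum at ωB97M-V/def2-TZVP//B3LYP-D3(BJ)/def2-SVP in the gas phase came out 6.3 kcal/mol too low.

I take the kinds of energy in turn. I start with a barrier of 43.3 kcal/mol at ωB97M-V/def2-TZVP//B3LYP-D3(BJ)/def2-SVP in the gas phase, in electronic energy with zero-point energy, above the reactant at its lowest located minimum. Next I write a barrier of 42.7 kcal/mol at ωB97M-V/def2-TZVP//B3LYP-D3(BJ)/def2-SVP in the gas phase, in enthalpy, above the reactant at its lowest located minimum. Then comes a barrier of 44.6 kcal/mol at ωB97M-V/def2-TZVP//B3LYP-D3(BJ)/def2-SVP in the gas phase, in free energy (harmonic, 1 atm), above the reactant at its lowest located minimum. The low modes get their own treatment, and I note a barrier of 44.1 kcal/mol at ωB97M-V/def2-TZVP//B3LYP-D3(BJ)/def2-SVP in the gas phase, in free energy (low modes after Grimme, 1 atm), above the reactant at its lowest located minimum.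

The standard state of a free energy says at what pressure or concentration of each species, gas or dissolved, that free energy is counted.

Switching it brings me to a barrier of 44.6 kcal/mol at ωB97M-V/def2-TZVP//B3LYP-D3(BJ)/def2-SVP in the gas phase, in free energy (harmonic, 1 M), above the reactant at its lowest located minimum. With the low modes treated again, I land on a barrier of 44.1 kcal/mol at ωB97M-V/def2-TZVP//B3LYP-D3(BJ)/def2-SVP in the gas phase, in free energy (low modes after Grimme, 1 M), above the reactant at its lowest located minimum.

Now to where the step leads. The path ends with a 0.0 kcal/mol reaction energy at B3LYP-D3(BJ)/def2-SVP in the gas phase, in electronic energy, between the minima at the two ends of the path. I also note a 0.0 kcal/mol reaction energy at ωB97M-V/def2-TZVP//B3LYP-D3(BJ)/def2-SVP in the gas phase, in electronic energy, between the minima at the two ends of the path. I close on a 0.0 kcal/mol reaction energy at ωB97M-V/def2-TZVP//B3LYP-D3(BJ)/def2-SVP in the gas phase, in electronic energy, between the reactant and the product, each at its lowest located minimum. The blind forecast of 0.5 kcal/mol for the reaction energy in electronic energy between the reactant and the product, each at its lowest located minimum at ωB97M-V/def2-TZVP//B3LYP-D3(BJ)/def2-SVP in the gas phase came out 0.5 kcal/mol too high, which counts as a hit.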